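`CC(=O)O[C:3]([CH:7]=[CH2:1])=[CH2:8].O=C[C:4](Cl)=[CH2:6]`

Look at the ring of six atoms in which everything happens: C1, C7, C3 and C8 come from the diene `C=CC(=C)OC(C)=O`, C4 and C6 from its partner `C=C(Cl)C=O`. Written with labels, the step is `CC(=O)O[C:3]([CH:7]=[CH2:1])=[CH2:8].O=C[C:4](Cl)=[CH2:6]>>CC(=O)O[C:3]1=[CH:7][CH2:1][C@@:4](Cl)(C=O)[CH2:6][CH2:8]1`. C1-C4 forms and C8-C6 forms, and that closes the ring. C1-C7 drops to a single bond, C3-C8 drops to a single bond, C4-C6 drops to a single bond, and C7-C3 rises to a double bond. The saddle point is endo, with the diene s-cis.

How high is the barrier? You cannot answer until you say which kind of energy you mean and from where you count. Here is our convention: energies are given in electronic energy at ωB97M-V/def2-TZVP//B3LYP-D3(BJ)/def2-SVP in the gas phase, unless something else is named, and a barrier is counted from the separated molecules. On that footing the computed climb is a 13.8 kcal/mol barrier in electronic energy above the separated molecules at ωB97M-V/def2-TZVP//B3LYP-D3(BJ)/def2-SVP in the gas phase.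

What happens when the vibrations come in? Next on the ladder stands a 15.5 kcal/mol barrier in electronic energy with zero-point energy above the separated molecules at ωB97M-V/def2-TZVP//B3LYP-D3(BJ)/def2-SVP in the gas phase. One rung on you meet a 14.8 kcal/mol barrier in enthalpy above the separated molecules at ωB97M-V/def2-TZVP//B3LYP-D3(BJ)/def2-SVP in the gas phase. And the free energy? For the same saddle point the calculation gives a 29.5 kcal/mol barrier in free energy (harmonic, 1 atm) above the separated molecules at ωB97M-V/def2-TZVP//B3LYP-D3(BJ)/def2-SVP in the gas phase. Treat the low modes in the other way and you have a 29.8 kcal/mol barrier in free energy (low modes after Grimme, 1 atm) above the separated molecules at ωB97M-V/def2-TZVP//B3LYP-D3(BJ)/def2-SVP in the gas phase.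

One choice in the free energy remains, the standard state. For dissolved species the standard state of a free energy is a fixed reference concentration of one mole per litre for every species, in place of the reference pressure used for a gas. With the harmonic treatment and that reference you read a 27.6 kcal/mol barrier in free energy (harmonic, 1 M) above the separated molecules at ωB97M-V/def2-TZVP//B3LYP-D3(BJ)/def2-SVP in the gas phase.

Now the second question: from where do you count? The two partners can form a complex on the way to the saddle point, and that complex is a zero of its own. Counted from there, you find a 19.2 kcal/mol barrier in electronic energy above the complex of the two partners at ωB97M-V/def2-TZVP//B3LYP-D3(BJ)/def2-SVP in the gas phase. The harmonic free energy from this zero comes out as a 21.9 kcal/mol barrier in free energy (harmonic, 1 atm) above the complex of the two partners at ωB97M-V/def2-TZVP//B3LYP-D3(BJ)/def2-SVP in the gas phase. How far apart do the two zeros lie at the level of the geometry? There, counted from the complex of the two partners the barrier in electronic energy at B3LYP-D3(BJ)/def2-SVP in the gas phase is 7.6 kcal/mol higher than counted from the separated molecules. The depth of the complex is no sharp number here: in a double-zeta basis close partners borrow each other's basis functions, and that lowers both the complex and the transition state by a few kcal/mol against the separated molecules.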